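`COC[N:8]=[N+:5]=[N-:4].O=[N+]([O-])[C:2]1=[CH:3]CCC1>>COC[N:8]1[N:5]=[N:4][C@@H:3]2CCC[C@:2]12[N+](=O)[O-]`

`C=CC[N:8]=[N+:5]=[N-:4].O=[N+]([O-])[C:2]1=[CH:3]CCC1>>C=CC[N:8]1[N:5]=[N:4][C@H:3]2CCC[C@@:2]12[N+](=O)[O-]`

Taken from left to right as drawn, the one reaction is a 1,3-dipolar cycloaddition of an azide to an alkene and so is the other.

The left-hand side of the methoxymethyl member and of the allyl member holds the same alkene: a cyclopentene ring with a nitro group on C2 and one hydrogen on C3. Its partner in each reaction is an organic azide, the chain N8, N5, N4, with N4 at the open end. The methoxymethyl member has methoxymethyl azide there, and the allyl member has allyl azide. The right-hand side of each reaction is one molecule that holds all the atoms of the two on the left. It has two bonds that the left-hand side lacks: N8-C2 and N4-C3. These close a new five-membered ring of N8, N5, N4, C3 and C2, which shares C2 and C3 with the carbon ring. C2-C3 drops to a single bond, and N8-N5 drops to a single bond. No link between two atoms is lost outright. The one group that changes from member to member is the group on N8, methoxymethyl or allyl. On both sides of each reaction it sits directly on N8, an atom whose bonds change, and it is attached through its methylene carbon. On the right-hand side, that places it next to C2.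

The same structures, optimised at B3LYP-D3(BJ)/def2-SVP, are used for both kinds of energy, and the harmonic frequencies come from that level; one definition serves both members: right-hand side less left-hand side, taken between the separate, relaxed molecules of the two sides; a difference of 1.0 kcal/mol or less is too close to call; above that, the lower reaction energy is the more negative or less positive one; what is compared throughout is the reaction energy at B3LYP-D3(BJ)/def2-SVP in the gas phase; zero-point correction means adding, for each molecule, the energy that its harmonic vibrations keep at absolute zero.

In electronic energy, -35.5 kcal/mol is computed as the reaction energy of the methoxymethyl member, -33.6 kcal/mol as that of the allyl member: a difference of 1.9 kcal/mol, and the methoxymethyl member lies lower.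

Taken in the zero-point-corrected energy, the reaction energy is -31.6 kcal/mol in the methoxymethyl member's case and -29.8 kcal/mol in the allyl member's: a difference of 1.8 kcal/mol, and the methoxymethyl member lies lower.

On paper, the allyl member's reaction forwards and the methoxymethyl member's backwards add up to an exchange, whose energy is the allyl member's reaction energy less the methoxymethyl member's.

The shifts from electronic energy to the zero-point-corrected energy are +3.9 kcal/mol (the methoxymethyl member) and +3.8 kcal/mol (the allyl member); that takes the difference from +1.9 kcal/mol to +1.8 kcal/mol: a change of 0.1 kcal/mol.

The count for this class covers 490 pairs built from 505 reactions: signs aside, the median is 4.1 kcal/mol for a reaction energy's shift and 0.2 kcal/mol for a difference's change, and 0.4 kcal/mol bounds the change in eight pairs out of ten; ranking is possible in electronic energy for 350 pairs: in the zero-point-corrected energy the ranking comes out the same in 336, opposite in none, too close to call in 14; this pair was itself counted.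

If a further pair from the class is to be judged, estimate the difference in the zero-point-corrected energy by the one in electronic energy; eight times out of ten the two lie within 0.4 kcal/mol; of the 350 ranked pairs the ranking survives in 336; one reaction energy alone shifts by 4.1 kcal/mol in the median, at least double the 0.2 kcal/mol of a difference; whether the harmonic treatment is right in itself, these counts do not say.

This pair: a change of 0.1 kcal/mol in the difference, within the 0.4 kcal/mol that covers eight pairs in ten; and the methoxymethyl member keeps the lower reaction energy from electronic energy to the zero-point-corrected energy.

How often such an estimate holds was counted on some computed cases of the class; for further cases it may hold less often.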